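The bonds to make and break carry their atom labels in `CC(C)/[CH:5]=[NH+:1]/[CH-:7]C.O[CH3:2]>>CC(C)[CH2:5][NH:1][CH:7](C)[CH2:2]O`. A carbon-carbon bond forms, a carbon-hydrogen bond forms, a carbon-hydrogen bond breaks and a carbon-nitrogen double bond becomes a single bond: this step and the other members of its class, steps that start from two molecules, taken from a public data set and computed anew, share this pattern of bonds. The sorting looks at the changing bonds and at which of them share an atom, at nothing beyond in the molecules; the members hold up to 10 non-hydrogen atoms.

One molecule holds a charged three-atom unit, with C5, N1 and C7 in a row. N1 stands in the middle: it bears one hydrogen and the formal positive charge, and it is double-bonded to C5. C5 bears an isopropyl group and one hydrogen. C7 bears a methyl group, one hydrogen and the formal negative charge. The other molecule is methanol, where C2 bears the hydroxyl group and three hydrogens, one of them H2.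

C7-C2 forms, joining the negatively charged end of the unit to the carbon of methanol. C2-H2 breaks and C5-H2 forms, with the methanol carbon giving up H2 to the opposite end of the unit. C5-N1 drops to a single bond. At the saddle point the reacting atoms C7, C2, H2, C5 and N1 form a ring of five atoms.

The product is a single neutral amine with no formal charges. C7 now bears a hydroxymethyl arm through the new bond to C2, C5 is a methylene carbon that bears the former H2, and N1 is a secondary amine nitrogen.

In this class two molecules meet at the saddle point; its barriers here are measured from the separated molecules, at B3LYP-D3(BJ)/def2-SVP, on that level's own geometries and harmonic frequencies, each gas ideal at 1 atm, 298.15 K. The Gibbs free energy of activation is the electronic barrier plus the changes in zero-point energy and thermal enthalpy, plus the entropy term, which is minus the temperature times the change in entropy. This step has an electronic barrier of 26.8 kcal/mol; in free energy it stands at 38.1 kcal/mol: a correction of +11.3 kcal/mol. The entropy term alone comes to +12.9 kcal/mol: at the saddle point two molecules move as one unit, and free motion has turned into vibration. Counted over 64 of the class's steps, the correction has a median of +9.7 kcal/mol; the middle four fifths reach from +8.0 kcal/mol to +11.4 kcal/mol; the step told here lies inside that range. An estimate for a further step of the class: its electronic barrier and 9.7 kcal/mol on top, give or take 1.7 kcal/mol; at least four counted steps in five bear that out. This step's own sum, 36.5 kcal/mol, misses the computed 38.1 kcal/mol by 1.6 kcal/mol: inside the margin.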